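Groups on and next to the reacting atoms, straight off the drawing: `C[C@H:9]1[C:8](Br)=[CH:7][CH2:1][S:3]1(=O)=O>>C/[CH:9]=[C:8](\Br)[CH:7]=[CH2:1].O=[S:3]=O`. C9 carries a methyl group and one hydrogen, is a stereocentre, and is bonded to S3. C8, its neighbour, carries bromine and is doubly bonded to C7, which has one hydrogen. C1 is a methylene group between C7 and S3. S3 carries two oxo oxygens. The reactant is a five-membered ring of four carbons and one sulfur. Note for later: C9-S3 breaks and C1-S3 breaks, and the sulfur leaves with its two oxygens as sulfur dioxide. C9-C8 rises to a double bond, C7-C1 rises to a double bond, and C8-C7 drops to a single bond. In the diene, the methyl group on C9 stands on the same side of the new C9-C8 double bond as the bromine on C8, and C1 is now a terminal methylene.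

34 reactions that we have computed ourselves make up a card (a summary in numbers, counted over reactions of one class) of this reaction's class: each is, as drawn, a cheletropic loss of sulfur dioxide from a 3-sulfolene to a diene; they all start from a 2-methyl-3-sulfolene with a group at position 3, or a 2-phenyl-3-sulfolene with a group at position 3 or 4; the card takes, of each reaction, the path that forms the new stereogenic double bond in the (Z) form. A barrier counts from the minimum at the reactant end of the path; all energies are electronic, at ωB97M-V/def2-TZVP//B3LYP-D3(BJ)/def2-SVP in the gas phase. On the card the middle eight tenths of the barriers run from 31.9 kcal/mol to 37.2 kcal/mol, around a median of 33.0 kcal/mol. With each member left out in turn, the median of the others misses its barrier by 1.5 kcal/mol on the mean and comes within two kcal/mol for 74% of them. Without this reaction in the count the card's median, its estimate, is 33.0 kcal/mol. The calculation on this reaction itself puts the barrier at 32.9 kcal/mol. Among the card's barriers this one lies inside the span that holds eight of ten. The estimate came out 0.1 kcal/mol too high, a miss smaller than the card's mean error of 1.5 kcal/mol. The card tells the two breaking bonds by their length: in each of its reactions the shorter one and the longer one; at the saddle point, for the shorter breaking bond (C9-S3 here) the card's middle eight tenths run from 2.17 Å to 2.29 Å, the card's estimate is 2.21 Å, the calculated length 2.20 Å; for the longer breaking bond (C1-S3 here) the card's middle eight tenths run from 2.36 Å to 2.52 Å, the card's estimate is 2.41 Å, the calculated length 2.41 Å.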